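`N#Cc1ccc([C@H:5]2[CH:7]=[C:1](C(F)(F)F)[O:4]2)cc1`

Bonds to look at, by atom label: O4-C5, O4-C1, C1-C7 and C7-C5, in `N#Cc1ccc([C@H:5]2[CH:7]=[C:1](C(F)(F)F)[O:4]2)cc1>>N#Cc1ccc(/[CH:5]=[CH:7]/[C:1](C(F)(F)F)=[O:4])cc1`. As drawn, from left to right, this step is a four-electron ring opening of a 2H-oxete.

The reactant on the left holds a four-membered ring of one oxygen and three carbons, with one carbon-carbon double bond in the ring. In the drawing, O4 is singly bonded to both C1 and C5, C1 is double-bonded to C7, and C7 is singly bonded to C5. C5 is the saturated ring carbon: it carries one hydrogen and a para-cyanophenyl group, and it is drawn as a stereocentre. C7 carries one hydrogen. C1 carries the trifluoromethyl group and no hydrogen.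

The product on the right is an open-chain enone. The para-cyanophenyl group stands on C5, C5 is double-bonded to C7, and C7 is singly bonded to C1. C1 is a ketone carbon, with O4 as its carbonyl oxygen and the trifluoromethyl group as its other substituent. The carbon-carbon double bond of the product is drawn trans, with the aryl group on C5 and the ketone carbon on C7 at opposite sides.

O4-C5 breaks, and the ring opens. No new bond joins two atoms that were apart in the reactant. O4-C1 rises to a double bond, C7-C5 rises to a double bond, and C1-C7 drops to a single bond. The stereocentre drawn at C5 is gone on the product side, where C5 is an alkene carbon bearing its hydrogen and the aryl group.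

All energies are electronic energies in the gas phase; each reaction energy is taken between the reactant and the product, each at its lowest located minimum; both levels are run on one set of geometries, from B3LYP-D3(BJ)/def2-SVP. This step's reaction energy is -32.5 kcal/mol at B3LYP-D3(BJ)/def2-SVP and -26.8 kcal/mol at ωB97M-V/def2-TZVP, a shift of +5.7 kcal/mol. In this class, with 319 steps counted, the median shift is +4.3 kcal/mol, with eight of ten between +2.6 kcal/mol and +5.8 kcal/mol; among those counted, this step lies inside that span. As to a further step of the class, add 4.3 kcal/mol to its reaction energy at B3LYP-D3(BJ)/def2-SVP to estimate the one at ωB97M-V/def2-TZVP, with a margin of 1.7 kcal/mol (how far the span above reaches from its median); the margin is on the shift between the two levels alone, not on how accurate either level is. This step by the rule: -32.5 kcal/mol plus 4.3 kcal/mol comes to -28.2 kcal/mol, where ωB97M-V/def2-TZVP gives -26.8 kcal/mol, 1.4 kcal/mol away, inside the margin.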